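Groups on and around the reacting atoms, as drawn in `[H]/[N:1]=[C:7](/[CH:5]=[CH:9]\C)[NH:8]C>>C[CH:9]([CH:5]=[C:7]=[NH:1])[NH:8]C`: on the left, C7 has three neighbours, the imine nitrogen N1, the amino nitrogen N8 and the alkenyl carbon C5. Its class: steps of two public data sets, computed anew, in which bonds between the same elements form, break and change their order in the same pattern.

The reactant is an amidine with an alkene on its central carbon. N1 is double-bonded to C7 and carries one hydrogen. N8 is single-bonded to C7 and carries one hydrogen and a methyl group. C5 carries one hydrogen and is double-bonded to C9, and C9 carries one hydrogen and a methyl group, which makes the substituent on C7 a propenyl unit. The reactant has no ring and no formal charge.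

Five labelled atoms take part, and the two methyl groups stay outside every bond that changes. The methylamino group is the part that shifts: it leaves C7 and ends up on C9, the other end of the alkene. One bond forms and one breaks: N8-C9 forms and N8-C7 breaks. C5-C9 drops to a single bond, and C7-C5 rises to a double bond. C7-N1 is drawn double on both sides of the arrow. At the saddle point, N8, C7, C5 and C9 make a ring of four atoms, and C7-N1 lies outside that ring.

The product is an open-chain ketenimine. C7 now stands between two double bonds, to C5 and to N1, and bears no other group. C9 is now a saturated carbon that bears the methylamino group.

Barriers from the minimum at the reactant end of the path, in electronic energy, in the gas phase, on geometries optimised at B3LYP-D3(BJ)/def2-SVP. This step's barrier is 65.7 kcal/mol at M06-2X/def2-TZVP and 64.3 kcal/mol at ωB97M-V/def2-TZVP: it moves by -1.4 kcal/mol. Among the 181 steps of its class computed alike the median move is -1.5 kcal/mol; between -2.2 kcal/mol and -0.9 kcal/mol lie eight of ten: this step lies inside that span. For a next step of this class computed alike: add the class's median to the barrier at M06-2X/def2-TZVP and allow for 0.7 kcal/mol: in eight of ten or more of these steps the sum lay that near the barrier at ωB97M-V/def2-TZVP. On this step itself 65.7 kcal/mol with the median added gives 64.2 kcal/mol, 0.1 kcal/mol from the 64.3 kcal/mol at ωB97M-V/def2-TZVP: within that allowance; without the median added the miss is 1.4 kcal/mol; this step is one of the 181 steps counted.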